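Notes to self on this cycloaddition. Start with what sits where in `N#CC[N:3]=[N+:5]=[N-:8].c1cncc([C:4]#[CH:9])c1>>N#CC[n:3]1[n:5][n:8][c:4](-c2cccnc2)[cH:9]1`. On the azide, N3 is the nitrogen bonded to the methylene carbon, and that methylene carries the cyano group, so one carbon separates N3 from the nitrile carbon. N5 is the middle nitrogen, drawn with the formal plus charge, and N8 is the terminal nitrogen, drawn with the formal minus charge. N8 has no neighbour except N5. On the alkyne, C9 is the terminal carbon and carries a hydrogen. C4 is the internal carbon and is bonded to a six-membered aromatic ring that holds one nitrogen, at the ring carbon meta to that ring nitrogen. The ring nitrogen and the cyano group are outside the labelled set, and both stand unchanged on each side of the arrow.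

Now the connectivity. In the product, N3-C9 and N8-C4 are new bonds, both made in the same step. The walk around the new five-membered ring goes N3, N5, N8, C4, C9 and back to N3. So N3 neighbours N5 and C9, and N8 neighbours N5 and C4. The substituted nitrogen pairs with the hydrogen-bearing carbon, and the unsubstituted terminal nitrogen pairs with the carbon that bears the six-membered ring. Reading the ring substituents off the product: the cyanomethyl group on N3, the six-membered ring on C4, a hydrogen on C9, and nothing on N5 or N8. C4-C9, drawn triple in the alkyne, is a ring bond in the product. Nothing leaves: every atom of both partners is in the product, which is drawn with no formal charges.

How high is the barrier for this step, and how far does it differ from one setting to the next?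

No structure was relaxed in a solvent: each number there rests on single points at the gas-phase geometries and is set against the gas phase; energies are electronic, at B3LYP-D3(BJ)/def2-SVP, the barrier counted from the complex of the two partners; 0.5 kcal/mol or less counts as about the same. The calculation gives this step a barrier of 19.8 kcal/mol in the gas phase. With the conductor-like model, acetonitrile lowers the barrier by 0.1 kcal/mol; toluene leaves it unchanged to the tenth of a kcal/mol: both count as about the same as in the gas phase. With SMD, acetonitrile lowers the barrier by 0.5 kcal/mol; toluene lowers it by 0.6 kcal/mol: the first counts as about the same as in the gas phase. Between the conductor-like model and SMD the barrier differs most for toluene: by 0.6 kcal/mol, SMD's being the lower. By charge is meant the IAO charge. The labelled atoms are the azide nitrogens N3, N5 and N8 and the alkyne carbons C4 and C9; N3-C9 and N8-C4 form at them, and N5-N8 and C4-C9 go down in bond order. At the transition state the labelled atoms bear 0.24 e less charge, signs aside, than at the reactant end of the path. Take 100 steps computed alike whose labelled atoms bear over 0.10 e less charge, signs aside, at the transition state: acetonitrile in the conductor-like model lowers the barrier in 30 of them, leaves it about the same in 35 and raises it in 35; this step is among the 35 with about the same barrier; in SMD acetonitrile leaves this step's barrier about the same.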